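I start with what is drawn. One partner is `CC(=O)[N-:1][N+:4](C)=[CH2:7]`. Its N1 bears the formal negative charge and an acetyl group. Its N4 bears the formal positive charge and a methyl group. N4 is doubly bonded to C7, and C7 is a bare methylene end. So the reacting chain runs N1, N4, C7, three atoms long.

The other partner is `CS[C:3]#[CH:8]`. It is an alkyne. C3 carries a methylthio group. C8 carries only a hydrogen.

The product is `CS[C:3]1=[CH:8][CH2:7][N:4](C)[N:1]1C(C)=O`. I trace its ring: C3, C8, C7, N4, N1, and back to C3. That is a five-membered ring. The methylthio group is still on C3, the methyl still on N4, the acetyl still on N1.

Now I list the bonds. C7-C8 forms. N1-C3 forms. C7-N4 drops to a single bond. C8-C3 drops to a double bond. Nothing breaks outright. The formal charges on N1 and N4 are gone in the product.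

My questions are these. Where on the path does the transition state lie? How high is it? Do the two new bonds change together or one after the other? Is there one stage or a halt on the way?

I need two conventions before I walk the path. On the counting of bonds, by bond order is meant the Wiberg bond order in the IAO basis. On the energies, energies are given in electronic energy at B3LYP-D3(BJ)/def2-SVP in the gas phase, unless something else is named, and a barrier is counted from the complex of the two partners.

I go to the top of the profile and look at both gaps, the one between the methylene carbon and the alkyne end with the hydrogen, and the one between the charged nitrogen and the carbon with the sulfur group. In the calculation, at 24% of the stretch of the path in which the bonds change the electronic energy at B3LYP-D3(BJ)/def2-SVP in the gas phase is 9.9 kcal/mol above the complex of the two partners, with C7-C8 at 2.08 Å (bond order 0.39), N1-C3 at 2.75 Å (0.14). As for the place of the saddle point itself, the transition state comes at 23% of the stretch of the path in which the bonds change. I commit to that location and move on.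

The height comes next. The geometry's own level yields a barrier of 9.9 kcal/mol in electronic energy above the complex of the two partners at B3LYP-D3(BJ)/def2-SVP in the gas phase. Beside it I set the second level, with a barrier of 14.3 kcal/mol in electronic energy above the complex of the two partners at ωB97M-V/def2-TZVP//B3LYP-D3(BJ)/def2-SVP in the gas phase.

Now the shape of the way. Does anything stop between the two ends? The computed answer is that the path runs in one stage.

Then the question of sequence. I have two new bonds and I want their order settled by the whole path. Computed along it, along the path C7-C8 changes before N1-C3.

What remains is the product end. There I look at the closed ring, at both new bonds once more, and at the energy. For the end of the stretch the optimised path has this: at 100% of the stretch of the path in which the bonds change the electronic energy at B3LYP-D3(BJ)/def2-SVP in the gas phase is 41.2 kcal/mol below the complex of the two partners, with C7-C8 at 1.52 Å (bond order 1.00), N1-C3 at 1.50 Å (0.95).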